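The reaction as drawn is `[H]/[N:1]=[CH:2]/[CH:7]=[CH:6]/N.C=[CH:5]C>>C=[C:5](C)[CH:6](N)/[CH:7]=[CH:2]\[NH2:1]`. An amino group sits on C6, and C6 is one end of the four-atom chain N1, C2, C7, C6, whose other end, N1, carries a single hydrogen. In the partner, C5 bears a methyl group, a methylene end and H5. The steps classed with this one are steps that start from two molecules, taken from a public data set and computed anew; they share one pattern of bonds with it: a carbon-carbon bond forms, a hydrogen-nitrogen bond forms, a carbon-hydrogen bond breaks, a carbon-carbon single bond becomes a double bond, a carbon-carbon double bond becomes a single bond and a carbon-nitrogen double bond becomes a single bond. The class takes in which changing bonds share an atom and leaves out all else in a structure; in size the members go up to 9 non-hydrogen atoms.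

The chain molecule `[H]/[N:1]=[CH:2]/[CH:7]=[CH:6]/N` is drawn with double bonds at N1-C2 and C6-C7 and a single bond at C7-C2; its partner `C=[CH:5]C` is propene, and C5 is the central carbon of that molecule's double bond. In the step, C6-C5 forms, joining the amino-bearing end of the chain to the central carbon of propene. C5-H5 breaks and N1-H5 forms, at the other end of the chain. N1-C2 drops to a single bond, C7-C2 rises to a double bond and C6-C7 drops to a single bond. At the saddle point the reacting atoms N1, C2, C7, C6, C5 and H5 make up a ring of six atoms. New in the product `C=[C:5](C)[CH:6](N)/[CH:7]=[CH:2]\[NH2:1]` are the C6-C5 bond and the double bond C7-C2: C6 now bears C5, the amino group, C7 and one hydrogen, C5 bears the methyl group and the methylene end beside C6, and N1 is an amino group on C2.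

The two barriers told here count from the separated molecules; in this class two molecules meet at the saddle point; all at B3LYP-D3(BJ)/def2-SVP in the gas phase, the geometries and harmonic frequencies too. At absolute zero the vibrations still hold energy, the zero-point energy; its change up to the saddle point corrects the electronic barrier. In electronic energy the barrier is 31.2 kcal/mol, with zero-point energy 30.1 kcal/mol: this step's correction comes to -1.1 kcal/mol. 48 of this class's steps give a median correction of -1.2 kcal/mol; their middle four fifths span -2.0 kcal/mol to -0.3 kcal/mol; the step told here lies inside that range. The rule to carry over: electronic barrier less 1.2 kcal/mol gives the barrier with zero-point energy, within 0.9 kcal/mol for at least four in five counted steps. Applied here the rule yields 30.0 kcal/mol, the calculation 30.1 kcal/mol; that leaves 0.1 kcal/mol, which is inside the margin. On the same geometries the more reliable ωB97M-V/def2-TZVP gives this step an electronic barrier of 38.4 kcal/mol.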